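The forecaster could see the two structures, the bonds that change, the level, the medium and what was asked, and it saw no number of the calculation. The step in question is `Fc1c(F)c(F)c([N:4]=[N+:1]=[N-:5])c(F)c1F.COC[C:8]#[CH:6]>>COC[c:8]1[n:4](-c2c(F)c(F)c(F)c(F)c2F)[n:1][n:5][cH:6]1`. As drawn, from left to right, this step is a 1,3-dipolar cycloaddition of an azide to an alkyne. Partner A is `[N-:5]=[N+:1]=[N:4]c1c(F)c(F)c(F)c(F)c1F`, which bears N1, N4 and N5, and partner B is `[CH:6]#[C:8]COC`, which bears C6 and C8. In partner A, N4 carries the pentafluorophenyl ring, N5 is the terminal nitrogen and N1 stands between them. In partner B, C8 carries the methoxymethyl group and C6 is the terminal carbon. Two bonds form, N4-C8 and N5-C6. The product as drawn holds a five-membered ring of three nitrogens and two carbons.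

The forecaster reasoned that the fluorinated ring should make partner A poor in electrons and lower its acceptor orbital. It judged partner B to be a modestly electron-rich alkyne. That pairing was thought to ease the barrier. The aryl ring and the methoxymethyl group would meet at the forming N4-C8 bond, and that encounter should push the barrier back up. The forecaster concluded that the barrier above the complex would have to carry both effects. Both new bonds were expected to be partly formed at the saddle point. The forecaster mistook N5 for the nucleophilic end of the dipole, which in an azide is the substituted nitrogen, N4. C6 was thought to be the open, electrophilic end of the alkyne. The forecaster inferred that N5-C6 should be the shorter new bond and that N4-C8 should be the longer one. With both bonds expected to be still short of their final lengths, the transition state should sit centrally, resembling neither end of the path.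

The optimised saddle point has N4-C8 measuring 2.25 Å at the transition state. The forecast of 2.30 Å for N4-C8 is 0.05 Å longer than the calculated value and counts as a hit. The other new bond appears in that structure as N5-C6 measuring 2.11 Å. The forecast of 2.15 Å for N5-C6 is 0.04 Å longer than the calculated value and counts as a hit. The ring at the far end of the path carries N4-C8 measuring 1.37 Å at the product end of the path and N5-C6 measuring 1.36 Å.

How far have the bonds come at the saddle point? Here charges are IAO charges and bond orders are Wiberg bond orders in the IAO basis, at B3LYP-D3(BJ)/def2-SVP. The two new bonds carry a bond order of 0.24 for N4-C8 at the transition state and a bond order of 0.33 for N5-C6. Inside the partners, the calculation has a bond order of 2.13 for N1-N5 and a bond order of 2.53 for C8-C6. N4-C8 has covered 19% of the way to its product bond order, and N5-C6 has covered 25% of the way to its product bond order. On average the two forming bonds stand at 22% of their change in bond order. The blind forecast that the transition state would be central does not hold: the saddle point is early. Along the path the bonds change in one stage.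

The orbitals of the two partners come next: the gap from the HOMO of partner A to the LUMO of partner B at B3LYP-D3(BJ)/def2-SVP, 7.5 eV, is larger than the gap from the HOMO of partner B to the LUMO of partner A at B3LYP-D3(BJ)/def2-SVP, 5.6 eV.

The energies remain. For these, the setting, unless another is named: electronic energy, ωB97M-V/def2-TZVP//B3LYP-D3(BJ)/def2-SVP, the gas phase, with a barrier measured from the complex of the two partners. Between the two ends of the path lies a reaction energy of -65.4 kcal/mol between the minima at the two ends of the path, in electronic energy at ωB97M-V/def2-TZVP//B3LYP-D3(BJ)/def2-SVP in the gas phase. Bending the partners into the shape of the saddle point has its price, and the electronic distortion energy of partner B at B3LYP-D3(BJ)/def2-SVP in the gas phase, 7.8 kcal/mol, is smaller than that of partner A, 18.5 kcal/mol. Against that price stands an electronic interaction energy of -19.1 kcal/mol between the two distorted partners at the transition state at B3LYP-D3(BJ)/def2-SVP in the gas phase. The climb appears first as a 7.2 kcal/mol barrier above the separated molecules, in electronic energy at B3LYP-D3(BJ)/def2-SVP in the gas phase. Beside it stands an 18.8 kcal/mol barrier above the complex of the two partners, in electronic energy at B3LYP-D3(BJ)/def2-SVP in the gas phase. Keep basis-set superposition in mind: with a double-zeta basis, partners that sit close use each other's basis functions, so the complex and the saddle point both come out a few kcal/mol too low relative to the separated molecules. Next comes a 19.9 kcal/mol barrier above the complex of the two partners, in electronic energy at B3LYP-D3(BJ)/def2-TZVP//B3LYP-D3(BJ)/def2-SVP in the gas phase. A further functional gives a 25.0 kcal/mol barrier above the complex of the two partners, in electronic energy at M06-2X/def2-TZVP//B3LYP-D3(BJ)/def2-SVP in the gas phase. Another entry is a 22.3 kcal/mol barrier above the complex of the two partners, in electronic energy at ωB97X-D/def2-SVP//B3LYP-D3(BJ)/def2-SVP in the gas phase. The reference value of this text is a 22.1 kcal/mol barrier above the complex of the two partners, in electronic energy at ωB97M-V/def2-TZVP//B3LYP-D3(BJ)/def2-SVP in the gas phase. The blind forecast of 25.0 kcal/mol for the barrier in electronic energy above the complex of the two partners at ωB97M-V/def2-TZVP//B3LYP-D3(BJ)/def2-SVP in the gas phase lies 2.9 kcal/mol over the calculated value.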